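Bonds to make and break, read off `[NH:6]=[CH2:1].[H]/N=[C:3]1\C[CH:7]1[NH:5]C>>[H]/N=[C:3](\C/[CH:7]=[N:5]/C)[CH2:1][NH2:6]`: C1-C3 and N6-H5 form, C3-C7 and N5-H5 break. Steps of two public data sets, computed anew, with the same pattern of forming, breaking and order-changing bonds between the same elements make up its class.

Two molecules come in. The first, `[CH2:1]=[NH:6]`, is a bare imine: C1 is a methylene carbon, N6 bears one hydrogen, and no other group sits on either atom. The second, `[H]/N=[C:3]1\C[CH:7]1[NH:5]C`, is built on a three-membered carbon ring. Its ring atoms are C3, C7 and one unlabelled methylene carbon. C3 bears an imine outside the ring, a double bond to a nitrogen that has one hydrogen on it. C7 bears one hydrogen and the amino nitrogen N5. N5 bears a methyl group and H5, its one hydrogen. C3-C7 is the ring bond between the two substituted ring carbons. The two ring bonds to the unlabelled methylene carbon stay in place, and so does the imine on C3.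

H5 passes from N5 to N6. C1-N6 drops to a single bond, and C7-N5 rises to a double bond. At the saddle point the reacting atoms form a ring of six atoms: C1, C3, C7, N5, H5 and N6.

The product is the open chain `[H]/N=[C:3](/[CH2:1][NH2:6])C/[CH:7]=[N:5]/C`, with the three-membered ring gone. The former ring methylene now links C3 and C7. C3 has gained C1, a methylene carbon bearing N6, and N6 now has two hydrogens. At the other end stands a new imine: C7 bears one hydrogen, and N5 bears the methyl group and no hydrogen.

Barriers from the separated molecules, in electronic energy, in the gas phase, on geometries optimised at B3LYP-D3(BJ)/def2-SVP. At M06-2X/def2-TZVP this step's barrier is 34.4 kcal/mol, at ωB97M-V/def2-TZVP 35.4 kcal/mol: a move by +1.0 kcal/mol. Of its class 88 steps are computed alike: for them that move has a median of +1.9 kcal/mol, and eight of ten lie between +0.4 kcal/mol and +2.6 kcal/mol: this step lies inside that span. Add the class's median to a barrier at M06-2X/def2-TZVP: in eight of ten or more of these steps the sum lay within 1.5 kcal/mol of the barrier at ωB97M-V/def2-TZVP; on a next step of the class allow for as much. On this step itself 34.4 kcal/mol with the median added gives 36.3 kcal/mol, 0.9 kcal/mol from the 35.4 kcal/mol at ωB97M-V/def2-TZVP: within that allowance; taken as it is, the barrier at M06-2X/def2-TZVP misses that at ωB97M-V/def2-TZVP by 1.0 kcal/mol; this step is itself among the 88 steps counted.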